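Look first at the two reactants as drawn. The 4-acetylphenyl member starts from `CC(=O)c1ccc([C@H:5]2[CH:9]=[CH:2][CH2:6][O:8][S@@:3]2=O)cc1`, the acetoxymethyl member from `CC(=O)OC[C@H:5]1[CH:9]=[CH:2][CH2:6][O:8][S@@:3]1=O`. Each is a ring of six atoms, C5, C9, C2, C6, O8 and S3, with C9 and C2 joined by a double bond. The step you are watching breaks C5-S3 and C6-O8, releases sulfur dioxide and leaves a diene running from C5 to C6. C5-C9, C2-C6 and S3-O8 rise to double bonds, and C9-C2 drops to a single bond.

What has been changed between the two? One group, the one on C5, and C5 is an atom that loses a bond. In the 4-acetylphenyl member, C5 carries the aryl ring directly; in the acetoxymethyl member, it carries a saturated methylene bearing the ester oxygen. Everything else in the ring is the same in both.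

What would you expect from these structures alone? The forecaster reasoned that C5 would flatten as C5-S3 stretched and that its growing pi system could spread into the aryl ring. The saturated methylene of the acetoxymethyl group should offer no such conjugation. The forecaster expected the 4-acetylphenyl member to have the lower barrier. It reasoned that the para acetyl group would temper the benefit, and it guessed a value for the gap.

What follows is electronic energy at ωB97M-V/def2-TZVP on geometries from B3LYP-D3(BJ)/def2-SVP in the gas phase wherever nothing else is named, with each barrier counted from the reactant at its lowest located minimum. The blind forecast that the 4-acetylphenyl member would have the lower barrier holds: the barrier in electronic energy above the reactant at its lowest located minimum at ωB97M-V/def2-TZVP//B3LYP-D3(BJ)/def2-SVP in the gas phase for the acetoxymethyl member, 31.9 kcal/mol, is higher than that for the 4-acetylphenyl member, 28.5 kcal/mol. As to the size of the gap, the blind forecast of 3.0 kcal/mol for the gap by which the 4-acetylphenyl member would lie below the other, both barriers taken in electronic energy above the reactant at its lowest located minimum at ωB97M-V/def2-TZVP//B3LYP-D3(BJ)/def2-SVP in the gas phase, came out 0.4 kcal/mol too small, which counts as a hit.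

What, then, has the group on C5 done to the barrier? The barrier in electronic energy above the reactant at its lowest located minimum at ωB97M-V/def2-TZVP//B3LYP-D3(BJ)/def2-SVP in the gas phase of the acetoxymethyl member lies 3.4 kcal/mol above that of the 4-acetylphenyl member.

Now open the transition state, where the reacting atoms form a ring of six atoms, endo in both members. The charges are IAO charges and the bond orders are of Wiberg's kind, in the IAO basis, at B3LYP-D3(BJ)/def2-SVP. Start with C5-S3, the bond on the carbon that carries the group, and then take C6-O8 at the other end of the ring. At the transition state of the acetoxymethyl member, C5-S3 and C6-O8 are about equally far along.

Where on the path does each transition state stand? The transition state is central in both members. And the other quantities at the saddle point, side by side? The two members are about the same in the mean share of their change in bond order that the two breaking bonds have made, the charge on C5, the charge on C6, the charge on O8, the charge on S3 and the synchronicity, all at the transition state.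

Where does the step end? The reaction energy in electronic energy between the separate, relaxed molecules of the two sides at ωB97M-V/def2-TZVP//B3LYP-D3(BJ)/def2-SVP in the gas phase for the acetoxymethyl member, 9.9 kcal/mol, is higher than that for the 4-acetylphenyl member, 8.4 kcal/mol.

And the barriers at the level that built the geometries? The barrier in electronic energy above the reactant at its lowest located minimum at B3LYP-D3(BJ)/def2-SVP in the gas phase for the acetoxymethyl member, 26.0 kcal/mol, is higher than that for the 4-acetylphenyl member, 22.3 kcal/mol.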